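`FC(F)c1cccc[n:9]1.CC(C)[C:2](=[O:6])[O:5][OH:3]`

What has to be known before any energy means anything? Start with what is attached where. N9 is the ring nitrogen of a pyridine, and the ring carbon next to it carries a difluoromethyl group. In the partner, O3 is the outer oxygen of the peroxy group, joined to O5 and to H3, while C2 bears O5, the doubly bonded O6 and an isopropyl group. The step as drawn is `FC(F)c1cccc[n:9]1.CC(C)[C:2](=[O:6])[O:5][OH:3]>>FC(F)c1cccc[n+:9]1[O-:3].CC(C)[C:2]([OH:6])=[O:5]`. As drawn, from left to right, this step is an oxidation of a pyridine at nitrogen to its N-oxide by a peracid.

Which bonds have to change? N9-O3 forms and H3-O6 forms, while O3-H3 breaks and O3-O5 breaks. O5-C2 rises to a double bond and C2-O6 drops to a single bond.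

Where do the structures come from? The saddle point and the minima on both sides were optimised at B3LYP-D3(BJ)/def2-SVP, and every other level here is a single point on those geometries. What does each other level do to the barrier of this step? How high is that barrier at each level? And what is the reaction energy at each?

For the count that comes next, unless something else is named, barriers are counted from the separated molecules and given in electronic energy, in the gas phase, at B3LYP-D3(BJ)/def2-SVP.

Start by changing the basis set alone: going from B3LYP-D3(BJ)/def2-SVP to B3LYP-D3(BJ)/def2-TZVP//B3LYP-D3(BJ)/def2-SVP, in electronic energy in the gas phase, raises the barrier, counted from the separated molecules, by 3.4 kcal/mol. A different level comes next, and here going from B3LYP-D3(BJ)/def2-SVP to M06-2X/def2-TZVP//B3LYP-D3(BJ)/def2-SVP, in electronic energy in the gas phase, raises the barrier, counted from the separated molecules, by 15.5 kcal/mol. What does a change of functional alone do? The calculation answers that going from B3LYP-D3(BJ)/def2-SVP to PBE0-D3(BJ)/def2-SVP//B3LYP-D3(BJ)/def2-SVP, in electronic energy in the gas phase, raises the barrier, counted from the separated molecules, by 3.5 kcal/mol. And with that functional on the other basis set, going from B3LYP-D3(BJ)/def2-SVP to PBE0-D3(BJ)/def2-TZVP//B3LYP-D3(BJ)/def2-SVP, in electronic energy in the gas phase, raises the barrier, counted from the separated molecules, by 6.9 kcal/mol. One level remains: going from B3LYP-D3(BJ)/def2-SVP to ωB97X-D/6-311+G(d,p)//B3LYP-D3(BJ)/def2-SVP, in electronic energy in the gas phase, raises the barrier, counted from the separated molecules, by 9.0 kcal/mol.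

Those are shifts; what are the barriers themselves? Level after level on the same structures (the saddle point and the minima on both sides, from B3LYP-D3(BJ)/def2-SVP), the barrier in electronic energy above the separated molecules in the gas phase reads 12.8 kcal/mol at B3LYP-D3(BJ)/def2-SVP, 16.2 kcal/mol at B3LYP-D3(BJ)/def2-TZVP, 28.3 kcal/mol at M06-2X/def2-TZVP, 16.3 kcal/mol at PBE0-D3(BJ)/def2-SVP, 19.7 kcal/mol at PBE0-D3(BJ)/def2-TZVP and 21.8 kcal/mol at ωB97X-D/6-311+G(d,p).

Now the reaction energies, in the same order of levels. The step comes with a -25.0 kcal/mol reaction energy at B3LYP-D3(BJ)/def2-SVP in the gas phase, in electronic energy, between the separate, relaxed molecules of the two sides, and then a -22.6 kcal/mol reaction energy at B3LYP-D3(BJ)/def2-TZVP//B3LYP-D3(BJ)/def2-SVP in the gas phase, in electronic energy, between the separate, relaxed molecules of the two sides. Next stand a -22.2 kcal/mol reaction energy at M06-2X/def2-TZVP//B3LYP-D3(BJ)/def2-SVP in the gas phase, in electronic energy, between the separate, relaxed molecules of the two sides and a -26.9 kcal/mol reaction energy at PBE0-D3(BJ)/def2-SVP//B3LYP-D3(BJ)/def2-SVP in the gas phase, in electronic energy, between the separate, relaxed molecules of the two sides. The remaining two are a -24.2 kcal/mol reaction energy at PBE0-D3(BJ)/def2-TZVP//B3LYP-D3(BJ)/def2-SVP in the gas phase, in electronic energy, between the separate, relaxed molecules of the two sides and a -23.7 kcal/mol reaction energy at ωB97X-D/6-311+G(d,p)//B3LYP-D3(BJ)/def2-SVP in the gas phase, in electronic energy, between the separate, relaxed molecules of the two sides.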